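The first thought on seeing `[C:8]([O:1][c:9]1[cH:5][c:10]([cH:3]cc1/N=C/c1c(=O)c2cc(Br)ccc2oc1)F)(C)(C)[CH:2]=[CH2:11]>>[C:10]1(=[CH:3]C=C(/N=C/c2coc3c(cc(cc3)Br)c2=O)[C:9](=[O:1])[C@@H:5]1[CH2:11][CH:2]=[C:8](C)C)F` goes to the aromatic ring. The forecaster reasoned that the main cost would come from turning that ring into a non-aromatic one. In kind, the step is a Claisen rearrangement of an allyl aryl ether.

What must change, going by the drawings? In the reactant, O1 links C9 of the ring to C8, a carbon that carries two methyl groups and the vinyl group made of C2 and C11. As drawn, C11-C5 forms and C8-O1 breaks. O1-C9 rises to a double bond, C2-C8 becomes double, and C11-C2 falls to a single bond. In the product, C9 is a carbonyl carbon and C5 carries a hydrogen and the new chain.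

How high should the barrier be? The forecaster reasoned that the two methyl groups on C8 would matter. It expected a tertiary allylic carbon to stabilise the partial positive charge that should develop as the carbon-oxygen bond stretches. That should lower the barrier below that of a plain allyl aryl ether. The transition state should then be more dissociative, with a fragment like an allyl cation over a ring like a phenoxide. The forecaster judged that the fluorine on C10 would bring little net change. It expected the imine group to help the departing oxygen slightly.

How long should the two changing bonds be at the transition state? The forecaster expected C8-O1 to be stretched further than in an unsubstituted ether. It reasoned that bond making should be less advanced than bond breaking in a structure of this kind. The forecaster expected C11-C5 to be the longer of the two.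

Now the calculation. A neural network potential named OrbMol v2 gave both geometries and energies. Counting starts at the starting minimum, in gas-phase electronic energy, if nothing else is said.

Energy comes next. The step carries a 7.5 kcal/mol reaction energy between the path's two minima. How high is the saddle point? The calculation finds a barrier that comes to 33.2 kcal/mol. The blind guess of 31.0 kcal/mol for the barrier proved 2.2 kcal/mol too low. A single starting conformer stands behind the barrier.

What does the bonding look like at the saddle point? Wiberg bond orders stem from GFN2-xTB. The forming and breaking bonds show a C11-C5 bond order of 0.32 at the transition state and a C8-O1 bond order of 0.25. The bonds on either side of C5 in the ring have a C9-C5 bond order of 1.19 and a C5-C10 bond order of 1.25. Elsewhere in the ring stands a C10-C3 bond order of 1.51, and the carbonyl side has an O1-C9 bond order of 1.47. The allyl unit carries a C2-C8 bond order of 1.40 and a C11-C2 bond order of 1.49.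

What of the lengths, taking the breaking bond to begin with? The optimised structures have C8-O1 measuring 1.46 Å at the reactant end of the path and C8-O1 at 2.15 Å at the saddle. The forecast of 2.35 Å for C8-O1 proved 0.20 Å too long.

The forming bond remains. It measures C11-C5 at 1.57 Å in the path's last minimum and C11-C5 at 2.19 Å in the transition structure. The forecast of 2.45 Å for C11-C5 ended up 0.26 Å too long. The potential approximates ωB97M-V in def2-TZVPD. The energy of the saddle point was lowered by three tenths of a kcal/mol, to agree with DFT on like steps.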